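What the forecaster could see were the structures of this step, the bonds that change, the level of theory and the medium; what it could not see was any number from the calculation. The step as drawn is `C1C[CH2:4][O:5][CH2:9][CH:1]=[CH:8]1>>C(C[CH:4]=[O:5])[CH2:8][CH:1]=[CH2:9]`. The reactant is a seven-membered ring that holds one oxygen, O5, and one double bond, C1-C8. C4 carries H4 and is bonded to O5, and C9 is the methylene carbon between O5 and C1. In the product the ring is gone, leaving an open chain with an aldehyde at one end and a terminal alkene at the other. Reading the two sides against each other, C4-H4 breaks, C8-H4 forms and O5-C9 breaks. C4-O5 rises to a double bond, C9-C1 rises to a double bond and C1-C8 drops to a single bond. Traced along these changes, H4, C4, O5, C9, C1 and C8 make a closed ring of six atoms.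

The forecaster reasoned that a carbon-oxygen sigma bond and a carbon-hydrogen bond would both be breaking at the transition state, with only limited compensation from the developing carbonyl and the new carbon-hydrogen bond. The forecaster expected the alkyl substituents on the reacting atoms to do little either way. It thought the seven-membered ring should bring H4 to C8 at small cost, and that opening the ring should lower the barrier a little. For the transition state the forecaster expected a fairly synchronous shift of the bonds. It pictured H4 roughly midway between C4 and C8, with C4-H4 clearly stretched. It expected O5-C9 to be stretched strongly, since the aldehyde pi bond should need that bond largely broken. The forecaster concluded that all the bond changes would stand around midway and that the transition state would be central.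

The energies come first. Unless something else is named, an energy here is an electronic energy at ωB97M-V/def2-TZVP on geometries from B3LYP-D3(BJ)/def2-SVP in the gas phase, and a barrier is counted from the minimum at the reactant end of the path. In the calculation, the path has a single stage. The climb comes out as a barrier of 55.8 kcal/mol in electronic energy above the minimum at the reactant end of the path at ωB97M-V/def2-TZVP//B3LYP-D3(BJ)/def2-SVP in the gas phase. The blind forecast of 45.0 kcal/mol for the barrier in electronic energy above the minimum at the reactant end of the path at ωB97M-V/def2-TZVP//B3LYP-D3(BJ)/def2-SVP in the gas phase lies 10.8 kcal/mol under the calculated value. The step as a whole has a reaction energy of 0.1 kcal/mol in electronic energy between the minima at the two ends of the path at ωB97M-V/def2-TZVP//B3LYP-D3(BJ)/def2-SVP in the gas phase.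

The geometry of the saddle point is the next question. The migrating hydrogen starts with C4-H4 measuring 1.11 Å at the reactant end of the path, and the optimised saddle point has C4-H4 measuring 1.32 Å at the transition state. The forecast of 1.35 Å for C4-H4 is 0.03 Å longer than the calculated value and counts as a hit. On the receiving side the saddle point shows C8-H4 measuring 1.46 Å, and the path ends with C8-H4 measuring 1.11 Å at the product end of the path. The ring bond to oxygen starts with O5-C9 measuring 1.41 Å at the reactant end of the path and stands at the saddle point with O5-C9 measuring 2.00 Å at the transition state. The forecast of 1.95 Å for O5-C9 is 0.05 Å shorter than the calculated value and counts as a hit.

The motion that carries the atoms across is a single imaginary frequency of 1200i cm-1. C8-H4 makes up 56% of the stretching of the three forming and breaking bonds in the imaginary mode, C4-H4 makes up 42% of the stretching of the three forming and breaking bonds in the imaginary mode, and O5-C9 makes up 2% of the stretching of the three forming and breaking bonds in the imaginary mode.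

Electron distribution and bond orders remain. The bond orders are of Wiberg's kind, in the IAO basis and the charges are IAO charges, at B3LYP-D3(BJ)/def2-SVP. The carbon that becomes the aldehyde carbon goes from a charge of -0.03 e on C4 at the reactant end of the path to a charge of 0.07 e on C4 at the transition state. The oxygen goes from a charge of -0.40 e on O5 at the reactant end of the path to a charge of -0.43 e on O5 at the transition state, and the methylene carbon goes from a charge of -0.04 e on C9 at the reactant end of the path to a charge of -0.15 e on C9 at the transition state. At the saddle point the three forming and breaking bonds show a bond order of 0.38 for C8-H4, a bond order of 0.51 for C4-H4 and a bond order of 0.40 for O5-C9. The three bonds that change in order stand at a bond order of 1.38 for C4-O5, a bond order of 1.47 for C9-C1 and a bond order of 1.38 for C1-C8. C8-H4 has covered 41% of the way to its product bond order, C4-H4 has covered 46% of the way to its product bond order, and O5-C9 has covered 59% of the way to its product bond order. The three forming and breaking bonds have made 48% of their change in bond order on average, and the calculation gives a synchronicity of 0.89 at the transition state. The blind forecast that the transition state would be central holds: the saddle point is central.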